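`N[CH:7]1[N:4]=[CH:3]O[NH:9]1`

Take the two bonds at stake, N9-C3 and C7-N9, and find them in this reaction: `N[CH:7]1[N:4]=[CH:3]O[NH:9]1>>N/[CH:7]=[N:4]/[CH:3]1O[NH:9]1`. The bonds that change in this step: a carbon-nitrogen bond forms, a carbon-nitrogen bond breaks, a carbon-nitrogen single bond becomes a double bond and a carbon-nitrogen double bond becomes a single bond; the members of its class, steps that start from one molecule, drawn from a public data set and recomputed here, share this pattern. In the steps of one class the same bonds change and the same ones share an atom; the members have at most 10 non-hydrogen atoms.

What are you looking at on the left? You have a ring of five atoms, running C7, N4, C3, the oxygen, N9 and back to C7. C7 is a saturated ring carbon that carries an amino group and one hydrogen. N4 has a single bond to C7, a double bond to C3 and no hydrogen. C3 carries one hydrogen and the oxygen, which links it to N9, and N9 carries one hydrogen. No atom bears a formal charge.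

What changes at N9? C7-N9 breaks, and N9-C3 forms. And at N4? C3-N4 drops to a single bond, and C7-N4 rises to a double bond. Where do you find the ring of the reacting atoms? At the saddle point, C7, N4, C3 and N9 form a ring of four atoms. What is new in the product? You now have a ring of three atoms, made of C3, the oxygen and N9. C3 bears N4 as its substituent on that ring, and the open chain ends at C7, with its amino group and its hydrogen.

One level throughout, B3LYP-D3(BJ)/def2-SVP, gas phase, geometries and harmonic frequencies included; in this class one molecule passes through the saddle point; each barrier is taken from the minimum at the reactant end of the path. At absolute zero the vibrations still hold energy, the zero-point energy; its change up to the saddle point corrects the electronic barrier. This step's barrier: 59.4 kcal/mol in electronic energy, 56.2 kcal/mol with zero-point energy; the correction is -3.2 kcal/mol. 99 steps counted for the class: a median correction of -1.6 kcal/mol, four in five between -2.5 kcal/mol and -0.8 kcal/mol; this step's correction lies under that range. To estimate a further step of this class, take 1.6 kcal/mol off its electronic barrier and expect to be within 0.9 kcal/mol, as for at least four in five counted steps. Tried on this step: 59.4 kcal/mol with 1.6 kcal/mol taken off comes to 57.8 kcal/mol; the calculation gives 56.2 kcal/mol: 1.6 kcal/mol off, outside the margin.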